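`CC(C)[C:3]#[CH:5].C[B:6](Cl)[Cl:1]`

Look at what you are given and read off the groups: the alkyne carbon C3 carries an isopropyl group, its partner C5 carries a hydrogen, and boron B6 carries a methyl group and two chlorines, one of them Cl1: `CC(C)[C:3]#[CH:5].C[B:6](Cl)[Cl:1]>>CC(C)/[C:3](=[CH:5]/[B:6](C)Cl)[Cl:1]`. As drawn, from left to right, this step is a haloboration of an alkyne, boron and the halogen adding to one side over four centres. Which carbon takes the boron? C5, the end that bears the hydrogen: C5-B6 forms. Where does the chlorine go? Cl1 passes from boron to C3: B6-Cl1 breaks and C3-Cl1 forms. What becomes of the triple bond between the two carbons? C5-C3 is drawn as a double bond in the product. Across it, as drawn, the isopropyl group on C3 stands trans to boron. And what surrounds boron in the product? It has three neighbours: C5, a methyl carbon and one chlorine. Every structure stays as optimised in the gas phase; a solvent model changes the energy alone; barriers are heights above the separated molecules; one level serves throughout, B3LYP-D3(BJ)/def2-SVP, and the energies are electronic. This step's barrier is 8.7 kcal/mol in the gas phase and 4.9 kcal/mol in a conductor-like polarizable continuum model of acetonitrile: a change of -3.8 kcal/mol. Across the 56 steps counted in this class, this change of medium moves the barrier by -3.3 kcal/mol in the median; -5.6 kcal/mol to -1.0 kcal/mol covers eight of ten steps; this step belongs to those counted and lies within that span. With a further step of the class in view, its barrier in the gas phase less 3.3 kcal/mol stands for the one in the conductor-like model of acetonitrile, the margin being 2.3 kcal/mol (so far does the span reach from its median); that margin is on the change of medium alone; the margin of this class is larger than half of its median shift (2.3 kcal/mol against 3.3 kcal/mol): in eight of ten counted steps the barrier shifts the same way, by -5.6 kcal/mol at one end and -1.0 kcal/mol at the other. Worked through for this step, 8.7 kcal/mol less 3.3 kcal/mol equals 5.4 kcal/mol, and the calculation in the conductor-like model of acetonitrile has 4.9 kcal/mol, a distance of 0.5 kcal/mol, inside the margin; with nothing taken off the gap would be 3.8 kcal/mol.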